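Start with the drawing, `Fc1cc(F)cc(/[CH:2]=[CH:4]\[CH2:7][O:1][C:8]#[N:9])c1>>Fc1cc(F)cc([C@@H:2]([N:9]=[C:8]=[O:1])[CH:4]=[CH2:7])c1`. C2 carries a difluorophenyl group, its two fluorines meta to the attachment point, plus one hydrogen, and C2 is double-bonded to C4. C4 holds one hydrogen and the methylene carbon C7, and across that double bond C7 stands cis to the aryl group. C7 bears O1, and O1 bears the cyano group, in which C8 is triple-bonded to N9. The reactant is an allyl cyanate whose aryl group sits on the end carbon of the allyl part, and the atoms N9, C8, O1, C7, C4 and C2 make an open chain of six. At the transition state these reacting atoms form a ring of six atoms. N9-C2 forms and O1-C7 breaks in the same step. C4-C2 drops to a single bond and C7-C4 rises to a double bond. N9-C8 drops to a double bond and C8-O1 rises to a double bond. The product is an isocyanate: C2 now bears N9 beside its aryl group, and C4 and C7 make up a vinyl group on C2.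

Of this reaction's class 47 reactions are computed by us and summarised on a card (the numbers of one class's reactions, counted together); each is, as drawn, a [3,3]-sigmatropic rearrangement of an allylic cyanate or thiocyanate to an isocyanate or isothiocyanate; these reactions all start from an allyl cyanate. Among the card's reactions the (Z) group on the end carbon of the allyl part of the cyanate changes; that is all in which they differ as drawn. The setting: electronic energy, ωB97M-V/def2-TZVP//B3LYP-D3(BJ)/def2-SVP, the gas phase; a barrier is measured from the minimum at the reactant end of the path. From 13.8 kcal/mol to 21.0 kcal/mol run the middle eight tenths of the card's barriers; the median of all is 18.9 kcal/mol. Tried on its own members, each left out in turn, the median of the others misses the calculated barrier by 1.7 kcal/mol on the mean; 70% of these estimates lie within two kcal/mol. Estimated from the other members alone, this reaction's barrier is 18.9 kcal/mol. Computed for this reaction itself, the barrier is 19.2 kcal/mol. Of the card's barriers eight in ten fill a range, and this one lies inside it. The estimate stands 0.3 kcal/mol too low, which is smaller than the 1.7 kcal/mol that the card errs by on the mean. At the saddle point, N9-C2: between 2.42 Å and 2.66 Å in eight of ten of the card's reactions, 2.52 Å by the card's estimate, 2.52 Å in the calculation; O1-C7: between 2.02 Å and 2.08 Å in eight of ten of the card's reactions, 2.04 Å by the card's estimate, 2.04 Å in the calculation.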